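`C[C:5](C)([CH:2]=O)[C@@H:3](O)[CH:9]=O`

Take the bonds that have to be made and broken, C2-C9 to be made, C5-C2 and C3-C9 to be broken, and look for them in the reaction as drawn: `C[C:5](C)([CH:2]=O)[C@@H:3](O)[CH:9]=O>>C[C:5](C)=[CH:3]O.O=[CH:2][CH:9]=O`. Steps of two public data sets, computed anew, with the same pattern of forming, breaking and order-changing bonds between the same elements make up its class.

What is the reactant? It is an open chain of four carbons, running C2, C5, C3, C9, with an aldehyde group at each end. C2 and C9 are the two aldehyde carbons, each with its oxygen and its hydrogen. C5 is a quaternary carbon: it carries two methyl groups, the aldehyde carbon C2 and the neighbouring C3, and it has no hydrogen. C3 is the stereocentre of the molecule: it carries a hydroxyl group, one hydrogen, the aldehyde carbon C9 and C5. You can see that C2 and C9 are attached to neighbouring carbons, and that in the reactant they have no bond to each other.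

What has to happen to these four atoms? C5-C2 breaks and C3-C9 breaks, and each aldehyde group loses its link to the chain. C2-C9 forms. C5-C3 rises to a double bond. No bond to a hydrogen or to an oxygen changes in this step. At the saddle point the reacting atoms C2, C5, C3 and C9 form a ring of four atoms.

And what comes out? You get two molecules from one: glyoxal, whose two aldehyde carbons are now joined by the new bond, and an enol, in which C5 bears the two methyl groups and C3 the hydroxyl group and a hydrogen across the new double bond.

Geometries from B3LYP-D3(BJ)/def2-SVP; on them electronic energies in the gas phase, barriers from the minimum at the reactant end of the path. From M06-2X/def2-TZVP to ωB97M-V/def2-TZVP this step's barrier goes from 68.2 kcal/mol to 68.8 kcal/mol: by +0.6 kcal/mol. Of its class 413 steps are computed alike: for them that move has a median of +0.6 kcal/mol, and eight of ten lie between -0.9 kcal/mol and +1.7 kcal/mol: this step lies inside that span. What to allow for on a next step of this class computed alike: 1.5 kcal/mol around the barrier at M06-2X/def2-TZVP with the class's median added, as in eight of ten or more of these steps. For this step the sum is 68.8 kcal/mol and the barrier at ωB97M-V/def2-TZVP 68.8 kcal/mol: 0.0 kcal/mol apart, within the allowance; with nothing added the two barriers lie 0.6 kcal/mol apart; this step is one of the 413 steps counted.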